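`N#CC[N:2]=[N+:1]=[N-:9].Fc1cccc([C:3]#[CH:6])c1`

How high is the barrier of this azide and alkyne step, and how many correct numbers can stand for that one saddle point? The end nitrogen N2 of the azide carries a methylene group, and that methylene carries a cyano group. N1 is the central nitrogen and N9 the terminal one. On the alkyne, C3 bears a fluorophenyl ring and C6 bears a hydrogen. The reaction as drawn is `N#CC[N:2]=[N+:1]=[N-:9].Fc1cccc([C:3]#[CH:6])c1>>N#CC[n:2]1[n:1][n:9][c:3](-c2cccc(F)c2)[cH:6]1`. Two new bonds form, N2-C6 and N9-C3. The product holds a five-membered ring. As drawn, from left to right, this step is a 1,3-dipolar cycloaddition of an azide to an alkyne.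

Three questions stand open. Which kind of energy does a quoted barrier belong to? What does each level of theory give on the same geometries? Where does the step lead? Throughout, the level is ωB97M-V/def2-TZVP//B3LYP-D3(BJ)/def2-SVP in the gas phase, the energies are given in electronic energy and a barrier is counted from the separated molecules, unless something else is named.

Start from the bare electronic energy: the calculation finds a barrier of 20.1 kcal/mol above the separated molecules, in electronic energy at ωB97M-V/def2-TZVP//B3LYP-D3(BJ)/def2-SVP in the gas phase. Zero-point energy is the vibrational energy that a molecule retains even in its vibrational ground state. Including it yields a barrier of 20.7 kcal/mol above the separated molecules, in electronic energy with zero-point energy at ωB97M-V/def2-TZVP//B3LYP-D3(BJ)/def2-SVP in the gas phase. Seen at the level of the geometries, the barrier, counted from the separated molecules, moves by 0.6 kcal/mol when electronic energy with zero-point energy takes the place of electronic energy at B3LYP-D3(BJ)/def2-SVP in the gas phase: the two values count as about the same.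

Enthalpy is the next kind, with a barrier of 20.5 kcal/mol above the separated molecules, in enthalpy at ωB97M-V/def2-TZVP//B3LYP-D3(BJ)/def2-SVP in the gas phase. Its comparison runs likewise: the barrier, counted from the separated molecules, moves by 0.4 kcal/mol when enthalpy takes the place of electronic energy at B3LYP-D3(BJ)/def2-SVP in the gas phase: the two values count as about the same.

Free energy then brings a barrier of 32.3 kcal/mol above the separated molecules, in free energy (harmonic, 1 atm) at ωB97M-V/def2-TZVP//B3LYP-D3(BJ)/def2-SVP in the gas phase. Seen at the level of the geometries, the barrier, counted from the separated molecules, rises by 12.2 kcal/mol when free energy (harmonic, 1 atm) takes the place of electronic energy at B3LYP-D3(BJ)/def2-SVP in the gas phase. The treatment of low modes is the next choice, and it gives a barrier of 33.9 kcal/mol above the separated molecules, in free energy (low modes after Grimme, 1 atm) at ωB97M-V/def2-TZVP//B3LYP-D3(BJ)/def2-SVP in the gas phase. On the same comparison, the barrier, counted from the separated molecules, rises by 13.8 kcal/mol when free energy (low modes after Grimme, 1 atm) takes the place of electronic energy at B3LYP-D3(BJ)/def2-SVP in the gas phase.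

The standard state is the remaining choice. With harmonic modes the step has a barrier of 30.4 kcal/mol above the separated molecules, in free energy (harmonic, 1 M) at ωB97M-V/def2-TZVP//B3LYP-D3(BJ)/def2-SVP in the gas phase. Here, the barrier, counted from the separated molecules, rises by 10.3 kcal/mol when free energy (harmonic, 1 M) takes the place of electronic energy at B3LYP-D3(BJ)/def2-SVP in the gas phase. With low modes after Grimme it has a barrier of 32.0 kcal/mol above the separated molecules, in free energy (low modes after Grimme, 1 M) at ωB97M-V/def2-TZVP//B3LYP-D3(BJ)/def2-SVP in the gas phase. In that case, the barrier, counted from the separated molecules, rises by 11.9 kcal/mol when free energy (low modes after Grimme, 1 M) takes the place of electronic energy at B3LYP-D3(BJ)/def2-SVP in the gas phase.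

What does the level of theory do when the structures stay as they are? Side by side, on the geometries optimised at B3LYP-D3(BJ)/def2-SVP, the saddle point's and those of the minima on both sides, the barrier in electronic energy above the separated molecules in the gas phase comes to 14.5 kcal/mol at B3LYP-D3(BJ)/def2-SVP, 18.5 kcal/mol at M06-2X/6-31G(d), 18.5 kcal/mol at ωB97X-D/def2-SVP, 22.4 kcal/mol at ωB97X-D/def2-TZVP and 20.1 kcal/mol at ωB97M-V/def2-TZVP. Taking the other levels in turn, set against B3LYP-D3(BJ)/def2-SVP, M06-2X/6-31G(d)//B3LYP-D3(BJ)/def2-SVP raises the barrier, counted from the separated molecules, by 4.0 kcal/mol; both barriers are in electronic energy in the gas phase. Then, set against B3LYP-D3(BJ)/def2-SVP, ωB97X-D/def2-SVP//B3LYP-D3(BJ)/def2-SVP raises the barrier, counted from the separated molecules, by 4.0 kcal/mol; both barriers are in electronic energy in the gas phase. In the third comparison, set against B3LYP-D3(BJ)/def2-SVP, ωB97X-D/def2-TZVP//B3LYP-D3(BJ)/def2-SVP raises the barrier, counted from the separated molecules, by 7.9 kcal/mol; both barriers are in electronic energy in the gas phase.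

Where does the step lead? The step shows a reaction energy that comes to -69.8 kcal/mol between the minima at the two ends of the path, in electronic energy at B3LYP-D3(BJ)/def2-SVP in the gas phase. The path closes with a reaction energy that comes to -70.8 kcal/mol between the minima at the two ends of the path, in electronic energy at ωB97M-V/def2-TZVP//B3LYP-D3(BJ)/def2-SVP in the gas phase.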